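What has to change in this step, `COc1ccc([C:2](=[O:8])[N:9](C)[SiH3:4])cc1>>COc1ccc(/[C:2]([O:8][SiH3:4])=[N:9]\C)cc1`?

The bond Si4-O8 has to be made and the bond Si4-N9 has to be broken. As drawn, from left to right, this step is a 1,3-shift of a silyl group from nitrogen to oxygen. Let us take the two molecules in turn, starting from the left.

On the left stands `COc1ccc([C:2](=[O:8])[N:9](C)[SiH3:4])cc1`, an amide. Its carbonyl carbon C2 has three partners: the benzene ring, O8 through a double bond, and N9 through a single bond. The ring bears a methoxy group para to C2. N9 is bonded to three atoms: C2, a methyl carbon and Si4. O8 has no partner besides C2. Si4 carries three hydrogens and has N9 as its fourth partner.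

On the right stands `C/[N:9]=[C:2](/[O:8][SiH3:4])c1ccc(OC)cc1`, a silyl imidate. Here O8 is bonded to C2 and Si4, and N9 is bonded to C2 and its methyl carbon. Si4 now has O8 as its fourth partner. The drawing also changes the two bonds around C2: N9-C2 rises to a double bond, and C2-O8 drops to a single bond. Neither side carries a formal charge.

Only the level of the energy changes: the geometries are those of B3LYP-D3(BJ)/def2-SVP; each reaction energy is taken between the reactant and the product, each at its lowest located minimum; all energies are electronic energies in the gas phase. At B3LYP/def2-SVP this step's reaction energy is 3.8 kcal/mol; at B3LYP-D3(BJ)/def2-SVP it is 4.8 kcal/mol: a shift of +1.0 kcal/mol. In this class, with 198 steps counted, the median shift is +1.9 kcal/mol and eight of ten fall between +1.0 kcal/mol and +3.6 kcal/mol; this step, one of those counted, lies at the lower end of that span. As to a further step of the class, add 1.9 kcal/mol to its reaction energy at B3LYP/def2-SVP to estimate the one at B3LYP-D3(BJ)/def2-SVP, usually to within 1.7 kcal/mol, as far as that span reaches from the median; the margin is on the shift between the two levels alone, not on how accurate either level is. This step by the rule: 3.8 kcal/mol plus 1.9 kcal/mol comes to 5.7 kcal/mol; the value computed at B3LYP-D3(BJ)/def2-SVP is 4.8 kcal/mol, 0.9 kcal/mol away, inside the margin.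

How often such an estimate holds was counted on some computed cases of the class; for further cases it may hold less often.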